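`FC(F)[C:2]#[N+:9][S-:1].CCO[CH:6]=[C:5](C)C>>CCO[C@@H:6]1[C:2](C(F)F)=[N:9][S:1][C:5]1(C)C`

`C[C:2]#[N+:9][S-:1].CCO[CH:6]=[C:5](C)C>>CCO[C@@H:6]1[C:2](C)=[N:9][S:1][C:5]1(C)C`

Taken from left to right as drawn, the one reaction is a 1,3-dipolar cycloaddition of a nitrile sulfide to an alkene and so is the other.

The single change between the two structures is one group: a difluoromethyl group in the difluoromethyl member, a methyl group in the methyl member. On the left-hand side of each reaction stand two molecules. One is the nitrile sulfide, an open chain of C2, N9 and S1 with a triple bond C2-N9, a formal positive charge on N9 and a formal negative charge on S1. The other is the alkene, in which C6 bears an ethoxy group and a hydrogen and C5 bears two methyl groups. On the right-hand side of each reaction stands one molecule with a five-membered ring. In both members C2-C6 forms and S1-C5 forms, which closes the ring through C2, N9, S1, C5 and C6. C6-C5 drops to a single bond, and C2-N9 is drawn double on the right-hand side. The formal charges are gone, and no pair of bonded atoms comes apart. On the left-hand side the changed group is bonded directly to C2, the carbon of the triple bond. On the right-hand side it stands on C2 as well, a ring atom that carries the new bond to C6 and the double bond to N9.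

At neither level is a structure relaxed again: reactants and products stand as optimised at B3LYP-D3(BJ)/def2-SVP; two reaction energies within 1.0 kcal/mol of each other are too close to call; otherwise the more negative one is named as the lower; for both members the reaction energy is taken between the separate, relaxed molecules of the two sides, right-hand side less left-hand side; only the level changes; the reaction energies stay electronic and in the gas phase.

At M06-2X/def2-TZVP the reaction energy of the difluoromethyl member is -50.5 kcal/mol and that of the methyl member -40.7 kcal/mol; the difference comes to 9.8 kcal/mol, and the lower value belongs to the difluoromethyl member.

At ωB97M-V/def2-TZVP the difluoromethyl member shows a reaction energy of -56.7 kcal/mol, the methyl member one of -47.2 kcal/mol; the two differ by 9.5 kcal/mol, with the difluoromethyl member the lower.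

The difference, the methyl member's reaction energy less the difluoromethyl member's, is what a formal exchange would cost or give: the methyl member's reaction forwards together with the difluoromethyl member's backwards.

The difluoromethyl member's reaction energy shifts by -6.2 kcal/mol between M06-2X/def2-TZVP and ωB97M-V/def2-TZVP; the methyl member's shifts by -6.5 kcal/mol; the difference was +9.8 kcal/mol and becomes +9.5 kcal/mol: a change of 0.3 kcal/mol.

In this class, where 1,131 pairs of 621 reactions are counted, a reaction energy shifts by 6.0 kcal/mol in the median, a difference by 0.4 kcal/mol (sizes only); eight in ten differences change by 0.8 kcal/mol at most; ranking is possible at M06-2X/def2-TZVP for 890 pairs: at ωB97M-V/def2-TZVP the ranking comes out the same in 823, opposite in none, too close to call in 67; this pair is part of that count.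

If a further pair from the class is to be judged, the difference at M06-2X/def2-TZVP is kept as the estimate at ωB97M-V/def2-TZVP, with 0.8 kcal/mol either way covering eight cases out of ten; the ranking is kept in 823 of 890 ranked pairs; single reaction energies are shifted at least twice as much, 6.0 kcal/mol against 0.4 kcal/mol in the median; agreement between the two settings is counted; the accuracy of either level is a separate matter.

This pair: a change of 0.3 kcal/mol in the difference, within the 0.8 kcal/mol that covers eight pairs in ten; the difluoromethyl member stays the lower member, at M06-2X/def2-TZVP and at ωB97M-V/def2-TZVP.

How often such an estimate holds was counted on some computed cases of the class; for further cases it may hold less often.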